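Start with what the drawing demands of `FC(F)(F)OC[C:1](COC(F)(F)F)=[O+:8][O-:5].FC(F)C[OH:3]>>FC(F)C[O:3][C:1](COC(F)(F)F)(COC(F)(F)F)[O:8][OH:5]`: C1-O3 has to form, O5-H3 has to form, and O3-H3 has to break.

The step drawn here, read from left to right, is an addition of the O-H bond of a single water or alcohol molecule across a carbonyl oxide, computed in the gas phase.

Take the atoms one at a time and trust only what the structures show. C1 carries two methylene arms, each joined to an oxygen that bears a trifluoromethyl group, and C1 is double-bonded to O8. O8 bears a formal positive charge and is joined to O5, which bears a formal negative charge. On the other side stands the alcohol, whose O3 holds H3 and a difluoroethyl group.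

In the drawn product C1 holds four single bonds: to O3, to O8 and to the two arms. The chain runs C1, O8, O5, H3, so H3 has moved from O3 to O5. C1-O8 drops to a single bond, and the formal charges are gone. The labels settle which oxygen goes where: O3 arrives at C1 from the alcohol, and O8 stays on C1. H3 belongs to two of the changing bonds, O3-H3 and O5-H3, and O3 likewise belongs to two, O3-H3 and C1-O3.

Nothing in the drawing gives a height or a distance; those come from the calculation alone, and any such number needs its terms fixed. Here the level is B3LYP-D3(BJ)/def2-SVP in the gas phase, energies are told in electronic energy and a barrier is measured from the complex of the two partners, save where something else is named. By bond order is meant the Wiberg bond order in the IAO basis, by charge the IAO charge.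

How long are C1-O3, O5-H3 and O3-H3 on the reactant side of the path? Once 2% of the stretch of the path in which the bonds change lies behind, the electronic energy at B3LYP-D3(BJ)/def2-SVP in the gas phase has come to 7.5 kcal/mol above the complex of the two partners; C1-O3 measures 2.40 Å (bond order 0.09), O5-H3 measures 1.64 Å (0.17), O3-H3 measures 1.01 Å (0.71).

Where does the transition state lie? The transition state comes at 35% of the stretch of the path in which the bonds change.

How high is it, and what does a second level of theory make of it? The calculation gives a 10.5 kcal/mol barrier in electronic energy above the complex of the two partners at B3LYP-D3(BJ)/def2-SVP in the gas phase, with an 11.0 kcal/mol barrier in electronic energy above the complex of the two partners at ωB97M-V/def2-TZVP//B3LYP-D3(BJ)/def2-SVP in the gas phase beside it.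

How far have the forming and breaking bonds moved at that point? At the transition state the three forming and breaking bonds stand, on average, at 31% of their change in bond order; under 40% counts as early and over 60% as late, so it is early; the per cent of the stretch measures something else, the place on the way. The path runs in one stage.

What has become of O3-H3, C1-O3 and O5-H3 at the midpoint of the stretch? Once 50% of the stretch of the path in which the bonds change lies behind, the electronic energy at B3LYP-D3(BJ)/def2-SVP in the gas phase has come to 4.8 kcal/mol above the complex of the two partners; C1-O3 measures 1.98 Å (bond order 0.52), O5-H3 measures 1.03 Å (0.66), O3-H3 measures 1.47 Å (0.22).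

The path goes on beyond the point at 50% of that stretch: the energy there is still 36.4 kcal/mol above the minimum at the product end of the path. The whole step comes with a reaction energy that comes to -31.6 kcal/mol in electronic energy between the minima at the two ends of the path at B3LYP-D3(BJ)/def2-SVP in the gas phase.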